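What could the forecaster see, and what was hidden? It saw the two reactants, `O=[N:1][CH3:8]` and `C=[C:2]=[O:5]`, the product `C=[C:2]([O:5][N:1]=O)[CH3:8]`, and the list of bonds that change. It saw no energy, no distance and no bond order from any calculation.

The drawn structures say this much. C8 is the methyl carbon on N1 of the nitroso compound. C2 is the central carbon of the ketene, and O5 is its oxygen. Between reactants and product, C8-C2 forms, O5-N1 forms and C8-N1 breaks. The four reacting atoms N1, C8, C2 and O5 make a ring of four at the transition state.

How high a barrier would one guess from that alone? The forecaster reasoned that a methyl group should be a poor migrating group in a cyclic transfer of this kind, since its saturated carbon would have to hold partial bonds to both N1 and C2 at once. It thought that the ketene would give only limited help, and that the methyl transfer should carry the main cost. It expected the pull from the product side to be limited as well, with the product somewhat below the reactants.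

Where would the methyl carbon stand? The forecaster expected it roughly between its old and its new partner. It expected C8-N1 to be stretched beyond a normal bond, and it expected C8-C2 to be somewhat longer still. It reasoned that a carbon-carbon bond should be the longer one at equilibrium, and that C2 would only be beginning to bend from linear. From a product only moderately lower and bonds about equally made and unmade, the forecaster concluded that the transition state should be central.

What has to be known next is the geometry at the saddle point. The calculation gives lengths of 2.06 Å for C8-C2 and 2.06 Å for O5-N1 and 2.16 Å for C8-N1 at the transition state. The guess that C8-C2 would be longer than C8-N1 does not hold.

Distances alone do not tell how much bonding each contact holds, and a convention is needed for that: charges are IAO charges and bond orders are Wiberg bond orders in the IAO basis, at B3LYP-D3(BJ)/def2-SVP on the data set's geometries. With it, the calculation gives a C8-C2 bond order of 0.43 at the transition state, an O5-N1 bond order of 0.29 and a C8-N1 bond order of 0.40. How far has each bond come? For the bond that breaks, C8-N1 stands at 62% of its change in bond order. For the two that form, C8-C2 stands at 42% of its change in bond order, and O5-N1 stands at 26% of its change in bond order. Across the three, the three forming and breaking bonds have made 43% of their change in bond order on average.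

Now the energies, and what they are counted in: energies are given in electronic energy at B3LYP-D3/TZVP in the gas phase, unless something else is named, and a barrier is counted from the separate reactants, each as the data set optimised it on its own. The energies are the RGD1 data set's own, at B3LYP-D3/TZVP; the set assigned the saddle point to this reaction with a trained classifier and reports no path followed from it at a DFT level; bond orders and charges are ours, at B3LYP-D3(BJ)/def2-SVP on the data set's geometries. The calculation gives a 50.8 kcal/mol barrier in electronic energy at B3LYP-D3/TZVP in the gas phase (above the separate reactants, each as the data set optimised it on its own). For the balance between the two sides it gives a reaction energy of -7.6 kcal/mol in electronic energy at B3LYP-D3/TZVP in the gas phase (between the molecules of the two sides, each as the data set optimised it on its own). For the way back it gives a 58.3 kcal/mol reverse barrier in electronic energy at B3LYP-D3/TZVP in the gas phase (above the product as the data set optimised it on its own).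

The guesses can now be taken one by one. On the height: the blind forecast of 42.0 kcal/mol for the barrier in electronic energy at B3LYP-D3/TZVP in the gas phase (above the separate reactants, each as the data set optimised it on its own) came out 8.8 kcal/mol too low. On the new carbon-carbon contact: the blind forecast of 2.15 Å for C8-C2 at the transition state came out 0.09 Å too long, which counts as a hit. On the bond to nitrogen: the forecast of 2.05 Å for C8-N1 came out 0.11 Å too short, which counts as a hit. On the look of the saddle point: the blind forecast that the transition state would be central holds: the transition state is central. A second calculation, at the more reliable ωB97M-V/def2-TZVP//B3LYP-D3(BJ)/def2-SVP and with each molecule at its lowest located minimum, gives this step a forward barrier of 58.5 kcal/mol.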